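`C[C:8](C)=[C:5]1[O:1]C(=O)[CH2:2]1`

The bonds to make and break, C2-C8 and C2-C5, are labelled in this reaction: `C[C:8](C)=[C:5]1[O:1]C(=O)[CH2:2]1>>C[C:8]1(C)[C-:5]=[O+:1]C(=O)[CH2:2]1`. In this step, as in every member of its class, a carbon-carbon bond forms, a carbon-carbon bond breaks, a carbon-oxygen single bond becomes a double bond and a carbon-carbon double bond becomes a single bond; the members are steps that start from one molecule, all from a public data set and recomputed here. Of a structure only the changing bonds, and which of them have an atom in common, decide on membership; 10 non-hydrogen atoms is the largest member's size. The starting material is a four-membered lactone. Its ring runs from O1 to the carbonyl carbon, on to the methylene carbon C2, then to C5, and C5 closes back to O1. C5 carries an exocyclic double bond to C8, and C8 carries two methyl groups. C2-C8 forms and C2-C5 breaks, which hands the methylene carbon C2 across from C5 to its neighbour C8. C5-O1 rises to a double bond, and C5-C8 drops to a single bond. At the saddle point three of the four labelled atoms form a ring, and the fourth lies outside it. The product holds a new five-membered ring made of C8, C5, O1, the carbonyl carbon and C2. In it C8 is a quaternary carbon bearing both methyl groups, C5 bears a formal negative charge and has two neighbours, C8 and O1, and O1 bears a formal positive charge. Both barriers are electronic energies in the gas phase, counted from the minimum at the reactant end of the path, on geometries from B3LYP-D3(BJ)/def2-SVP. 73.0 kcal/mol at M06-2X/def2-TZVP, 71.7 kcal/mol at ωB97M-V/def2-TZVP: this step's barrier moves by -1.3 kcal/mol between the two. For that change the class's median is -1.0 kcal/mol over 73 steps computed alike; eight of ten lie between -1.7 kcal/mol and 0.0 kcal/mol; this step lies inside that span. The barrier at ωB97M-V/def2-TZVP of a next step computed alike is estimated by its barrier at M06-2X/def2-TZVP with the class's median added, give or take 1.0 kcal/mol: of the steps counted, eight of ten or more bear that out. This step's own barriers, 73.0 kcal/mol at M06-2X/def2-TZVP and 71.7 kcal/mol at ωB97M-V/def2-TZVP, differ by 1.3 kcal/mol; the class's median added gives a sum of 72.0 kcal/mol, 0.3 kcal/mol away: within the allowance. This step belongs to the 73 steps counted.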